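How high is the barrier in this step: `O[C@@H]1[C@@H](O)[C@H](O)[C@@H](CO)O[C@H]1Oc1c(c(OC[CH:9]=[CH2:8])[c:4]c(CCc2ccc(OC)cc2)c1)C>>OC[C@@H]1[C@@H](O)[C@@H]([C@@H](O)[C@@H](O1)Oc1cc([c:4]2c(c1C)OC[C@H:9]2[CH2:8])CCc1ccc(OC)cc1)O`? Read the left side with me. C4 is a ring carbon that carries the unpaired electron, and it bears no hydrogen. What flanks it? On one side stands the ring carbon with the oxygen of the allyl group, on the other the ring carbon with the two-carbon chain to the methoxyphenyl ring. That oxygen holds a methylene group, and the methylene group holds C9, which is double-bonded to the terminal C8.

Now the right side. What has changed? C9-C4 forms. C8-C9 becomes a single bond, and C8 is drawn as a radical methylene group on C9. Nothing is drawn as broken. The drawing shows an attack of an aryl radical on an allyl group that closes a five-membered ring.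

Two questions are open for you. How close are C4 and C9 at the transition state? And how much has the double bond stretched there? Take the reactant as your reference: you read C8-C9 measuring 1.32 Å at the reactant end of the path. And the transition state? You read C9-C4 measuring 2.32 Å in the transition state, beside a C8-C9 separation of 1.34 Å at the transition state. On the right of the equation you read C9-C4 measuring 1.53 Å at the end of the path, beside C8-C9 measuring 1.49 Å at the path's end.

What about the energy? For that, energies are gas-phase electronic energy, counted from the path's first minimum. OrbMol v2 (a neural network potential) gave both geometries and energies. The calculation puts a 4.1 kcal/mol barrier on this step. And how do the two sides of the equation compare? You find a -33.7 kcal/mol reaction energy between the path's two minima. The path began from one starting conformer. The potential was built to copy ωB97M-V with def2-TZVPD.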